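`[CH:8]#[N+:9][NH-:3].C[C:7](C)=[CH2:2]>>C[C:7]1(C)[NH:3][N:9]=[CH:8][CH2:2]1`

`[CH:8]#[N+:9][NH-:3].C[C:7](C#N)=[CH2:2]>>C[C@@:7]1(C#N)[NH:3][N:9]=[CH:8][CH2:2]1`

One class holds both reactions shown: taken from left to right as drawn, either one is a 1,3-dipolar cycloaddition of a nitrile imine to an alkene.

One group is all that changes between the two drawings: the methyl member has two methyl groups on C7 of the alkene, and in the cyano member a cyano group replaces one of them. On the left-hand side of each reaction stand the nitrile imine, with the chain C8, N9, N3 carrying a plus charge on N9 and a minus charge on N3, and the alkene, with its methylene end C2 double-bonded to C7. On the right-hand side stands one neutral molecule, a ring of five atoms: C7, N3, N9, C8, C2. Two bonds form, C8-C2 and N3-C7. C8-N9 drops to a double bond, and C2-C7 drops to a single bond. The changed group sits directly on C7 on both sides, an atom whose bonds change; in the ring that carbon is bonded to N3 and C2.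

Neither the kind of energy nor the medium changes: each number is an electronic reaction energy in the gas phase; the structures of reactants and products were optimised once, at B3LYP-D3(BJ)/def2-SVP, and both levels use them; reaction energies are ranked with their signs, the more negative being the lower, and not ranked at 1.0 kcal/mol or less apart; for both members the reaction energy is taken between the separate, relaxed molecules of the two sides, right-hand side less left-hand side.

For the reaction energy at B3LYP/def2-SVP the calculation returns -57.2 kcal/mol for the methyl member and -53.7 kcal/mol for the cyano member, so that the methyl member lies 3.5 kcal/mol lower.

The methyl member has a reaction energy of -63.0 kcal/mol at B3LYP-D3(BJ)/def2-SVP, the cyano member one of -59.4 kcal/mol; the difference comes to 3.6 kcal/mol, and the lower value belongs to the methyl member.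

Subtracting the methyl member's reaction energy from the cyano member's gives the energy of a formal exchange: the cyano member's reaction forwards, the methyl member's backwards.

As the level changes, the methyl member's reaction energy shifts by -5.8 kcal/mol, the cyano member's by -5.7 kcal/mol; with its sign, the difference is +3.5 kcal/mol before and +3.6 kcal/mol after the change, 0.1 kcal/mol apart.

From 178 reactions of this class 149 pairs were formed and counted: a pair's difference changes by a median of 0.6 kcal/mol, against 7.2 kcal/mol for a reaction energy alone, both as sizes; in eight pairs out of ten the change is 1.2 kcal/mol or less; for the 101 pairs that can be ranked at B3LYP/def2-SVP, the ranking at B3LYP-D3(BJ)/def2-SVP is the same in 89, reversed in 2 and too close to call in 10; that count includes this pair.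

If the pair is a new one of this class, the difference at B3LYP/def2-SVP serves as the estimate at B3LYP-D3(BJ)/def2-SVP, to within 1.2 kcal/mol eight times out of ten; the lower member stays the lower in 89 of 101 pairs that can be ranked; the 0.6 kcal/mol of a difference compares with 7.2 kcal/mol for a reaction energy on its own: at least double; agreement between the two settings is counted; the accuracy of either level is a separate matter.

The rule, applied to this pair, misses by 0.1 kcal/mol, within the 1.2 kcal/mol allowed; and the methyl member keeps the lower reaction energy from B3LYP/def2-SVP to B3LYP-D3(BJ)/def2-SVP.

How often such an estimate holds was counted on some computed cases of the class; for further cases it may hold less often.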